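Both paths start from the same two molecules, `c1ccc([C:3]#[N+:8][S-:2])cc1` and `C/[CH:1]=[CH:4]/c1ccoc1`, and before any energy is named the drawings have to be read. One molecule has a chain of three atoms, C3, N8 and S2, with the phenyl ring on C3, a positive formal charge on N8 and a negative one on S2. The other has the double bond C1-C4, with a methyl group on C1 and the furyl group on C4. The two ends of the chain, C3 and S2, each need a carbon of that double bond, and there are two ways to pair them.

Path 2 is drawn as `c1ccc([C:3]#[N+:8][S-:2])cc1.C/[CH:1]=[CH:4]/c1ccoc1>>C[C@@H:1]1[S:2][N:8]=[C:3](c2ccccc2)[C@H:4]1c1ccoc1`: C3-C4 forms and S2-C1 forms. Path 1 is drawn as `c1ccc([C:3]#[N+:8][S-:2])cc1.C/[CH:1]=[CH:4]/c1ccoc1>>C[C@@H:1]1[C:3](c2ccccc2)=[N:8][S:2][C@H:4]1c1ccoc1`: C3-C1 forms and S2-C4 forms. On each path C1-C4 drops to a single bond. C3-N8 is drawn as a triple bond in the starting molecule and as a double bond in both products. Each product holds a five-membered ring of three carbons, one nitrogen and one sulfur, and in each the sulfur and the nitrogen stay bonded to each other. What separates the products is the pairing. In the product of path 2 the sulfur is bonded to the carbon that bears the methyl group; in the product of path 1 it is bonded to the carbon that bears the furyl group.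

The drawings settle the bonds and leave everything else open. How far have the new bonds come at each saddle point? How high is each barrier above the shared starting molecules? And what can be said about the two transition states once the barriers are known?

Take path 2. The first thing to establish is how close the reacting atoms have come, and the optimised structure has lengths of 2.23 Å for C3-C4 and 2.59 Å for S2-C1 at the transition state of path 2. A length leaves a question open, and a second measure is needed to answer it. By bond order is meant the Wiberg bond order in the IAO basis, at B3LYP-D3(BJ)/def2-SVP. On that measure, C3-C4 has made 30% of its change in bond order at the transition state of path 2, and S2-C1 has made 34% of its change in bond order.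

Path 1 has to face the same two questions. Its saddle point has lengths of 2.21 Å for C3-C1 and 2.87 Å for S2-C4 at the transition state of path 1. Turning to bond order, C3-C1 has made 31% of its change in bond order, and S2-C4 has made 21% of its change in bond order.

Geometry says nothing yet about energy, and the barriers need a stated convention before they can be compared. The level is ωB97M-V/def2-TZVP//B3LYP-D3(BJ)/def2-SVP in the gas phase, the energies are given in electronic energy and a barrier is counted from the separated molecules, unless something else is named. With that convention fixed, going from path 1 to path 2 lowers the barrier in electronic energy above the separated molecules at ωB97M-V/def2-TZVP//B3LYP-D3(BJ)/def2-SVP in the gas phase by 2.5 kcal/mol, from 10.9 kcal/mol to 8.4 kcal/mol, and path 2 is favoured over path 1, of the paths computed.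

How firm is that verdict? Not every level tried names the same winner, and the verdict belongs to the level named beside it.

Where on the path do the transition states stand? In the calculation, the transition state is early in both paths. And how do the two new bonds of path 2 stand to each other at that point? S2-C1 and C3-C4 are about equally far along at the transition state of path 2.

The products remain to be asked about: do they differ in energy? The reaction energy in electronic energy between the separate, relaxed molecules of the two sides at ωB97M-V/def2-TZVP//B3LYP-D3(BJ)/def2-SVP in the gas phase on path 1, -49.3 kcal/mol, and that on path 2, -49.8 kcal/mol, are about the same.

Last, the two barriers at the level of the geometries: how do they stand? The barrier in electronic energy above the separated molecules at B3LYP-D3(BJ)/def2-SVP in the gas phase on path 1, 5.3 kcal/mol, and that on path 2, 5.0 kcal/mol, are about the same.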